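The question is how high the barrier is in the step `CC[S@@:5]([CH2:8][CH3:1])=[N:6]C(=O)COC(C)=O>>[CH2:1]=[CH2:8].CC[S:5][NH:6]C(=O)COC(C)=O`, and what its transition state looks like. The forecaster pictured N6 as a reasonably good internal base reaching over to a hydrogen on C1. The acyl group on N6 should pull electron density away from that nitrogen. It should therefore make a weaker base than an alkyl or aryl analogue would, and that should raise the barrier somewhat. The ester chain beyond the carbonyl was thought to be too remote to add much. The forecaster judged H1 an ordinary unactivated hydrogen, and it judged that C8 would get no stabilization beyond the developing double bond. The forecaster inferred its barrier from these points. At the transition state the hydrogen transfer should be clearly underway, with H1 roughly midway between C1 and N6. The forecaster expected C8-S5 to have lengthened considerably without being severed. The forecaster concluded that the transition state would be central, since both bond changes should be partial and neither should be near completion.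

The step drawn here, read from left to right, is a syn elimination of a sulfilimine over five centres, the nitrogen taking the beta hydrogen, giving an alkene and a sulfenamide.

In the drawn reactant, S5 carries two ethyl groups and N6, and N6 carries the acyl group with its ester chain. Only one ethyl group reacts: C8 is bonded to S5, and C1 bears H1. As drawn, H1-N6 forms, while H1-C1 and C8-S5 break. The products are `C=C` and `CCSNC(=O)COC(C)=O`.

For the energies, unless something else is named, barriers are counted from the minimum at the reactant end of the path and given in electronic energy, in the gas phase, at B3LYP-D3(BJ)/def2-TZVP//B3LYP-D3(BJ)/def2-SVP. The calculation gives a barrier that comes to 27.7 kcal/mol above the minimum at the reactant end of the path, in electronic energy at B3LYP-D3(BJ)/def2-TZVP//B3LYP-D3(BJ)/def2-SVP in the gas phase; the blind forecast of 27.0 kcal/mol for the barrier in electronic energy above the minimum at the reactant end of the path at B3LYP-D3(BJ)/def2-TZVP//B3LYP-D3(BJ)/def2-SVP in the gas phase lies 0.7 kcal/mol under the calculated value and counts as a hit. The overall balance of the step is a -2.3 kcal/mol reaction energy between the minima at the two ends of the path, in electronic energy at B3LYP-D3(BJ)/def2-TZVP//B3LYP-D3(BJ)/def2-SVP in the gas phase.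

The saddle point has a single imaginary frequency of 787i cm-1. H1-N6 makes up 57% of the stretching of the three forming and breaking bonds in the imaginary mode, while H1-C1 makes up 41% of the stretching of the three forming and breaking bonds in the imaginary mode. C8-S5 makes up 2% of the stretching of the three forming and breaking bonds in the imaginary mode.

On the nitrogen side, the optimised structure has an H1-N6 distance of 1.43 Å at the transition state. The forecast of 1.30 Å for H1-N6 is 0.13 Å shorter than the calculated value. On the carbon side, H1 starts from an H1-C1 distance of 1.10 Å at the reactant end of the path and stands at an H1-C1 distance of 1.28 Å at the transition state. The sulfur end of the ethyl group starts with a C8-S5 distance of 1.83 Å at the reactant end of the path. The saddle point has a C8-S5 distance of 2.41 Å at the transition state, and the forecast of 2.35 Å for C8-S5 is 0.06 Å shorter than the calculated value and counts as a hit.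

How far have the bonds come? Here by bond order is meant the Wiberg bond order in the IAO basis, by charge the IAO charge, at B3LYP-D3(BJ)/def2-SVP. The three bonds that form or break carry an H1-N6 bond order of 0.35 at the transition state, an H1-C1 bond order of 0.55 and a C8-S5 bond order of 0.46. Between the two carbons the saddle point has a C1-C8 bond order of 1.36. The atoms at the centre carry charges as well: S5 has 0.83 e on S5 at the reactant end of the path, set against 0.50 e on S5 at the transition state. N6 has -0.68 e on N6 at the reactant end of the path, set against -0.53 e on N6 at the transition state.

H1-N6 has covered 39% of the way to its product bond order, and H1-C1 has covered 42% of the way to its product bond order. H1-C1 and H1-N6 are about equally far along at the transition state, and along the path H1-C1 and H1-N6 change together. C8-S5 has covered 52% of the way to its product bond order at the transition state. On average the three forming and breaking bonds stand at 44% of their change in bond order. The blind forecast that the transition state would be central holds: this is a central transition state.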